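The reactant `C[C:2](C)([S@+:9]([CH2-:8])[C:4](F)(F)F)[CH3:1]` has a sulfur, S9, with a formal positive charge, and on it stand three carbons: C8, a methylene end with a formal negative charge; C4, the carbon of a trifluoromethyl group; and C2, the quaternary carbon of a tert-butyl group. C1 is one of the three methyl carbons on C2, and it bears H1 along with two further hydrogens. The step as drawn is `C[C:2](C)([S@+:9]([CH2-:8])[C:4](F)(F)F)[CH3:1]>>F[C:4](F)(F)[S:9][CH3:8].C[C:2](C)=[CH2:1]`. The step drawn here, read from left to right, is an alpha',beta elimination of a free sulfonium ylide over five centres, the ylide carbon taking the beta hydrogen, giving an alkene and a sulfide. C8 and H1 are connected in the reactant through S9, C2 and C1 alone. On the product side stand two neutral molecules. One is the sulfide `F[C:4](F)(F)[S:9][CH3:8]`, methyl trifluoromethyl sulfide, where the ylide carbon C8 is a methyl carbon bearing the former H1. The other is the alkene `C[C:2](C)=[CH2:1]`, isobutene, with C1 as its methylene end and C2 as the carbon that bears the two remaining methyl groups. The C8-H1 bond is new on that side; the C1-H1 and C2-S9 bonds are gone. C1-C2 rises to a double bond. The formal charges on S9 and C8 are absent from both products, and S9, drawn as a stereocentre in the reactant, is a two-coordinate sulfur in the sulfide. For both reaction energies the reactant side's energy is taken off the product side's: a difference between the separate, relaxed molecules of the two sides; the level is B3LYP-D3(BJ)/def2-SVP in the gas phase, for geometries and harmonic frequencies too; in this class one molecule becomes two; each species counts as an ideal gas at 1 atm, 298.15 K; what is called the entropy term is minus the temperature times the change of entropy: plus where entropy is lost, minus where it is gained. The electronic reaction energy of this step, -33.8 kcal/mol, becomes -48.3 kcal/mol in free energy: the correction amounts to -14.5 kcal/mol. One molecule ends as two, so vibration has turned into free motion: the entropy term alone comes to -13.4 kcal/mol; beside the entropy term stands -1.1 kcal/mol of zero-point energy and thermal enthalpy. Across all classes, over 8,900 computed steps in which one molecule becomes two (none larger than 27 non-hydrogen atoms), the corrections have their median at -15.2 kcal/mol; -17.1 kcal/mol to -13.4 kcal/mol holds four in five; for a step whose class is not counted, that gives the rule by the count of molecules: electronic reaction energy less 15.2 kcal/mol, margin 1.9 kcal/mol. That margin comes from the steps counted, most of which lose a small molecule, and does not hold for every class: many steps that split a molecule take off about 18 kcal/mol. In this one class 62 steps are counted: median correction -13.0 kcal/mol, four fifths of them between -13.9 kcal/mol and -12.0 kcal/mol; the step told here stands under that range. To estimate the reaction energy in free energy of a further step of this class, take 13.0 kcal/mol off its electronic reaction energy and allow a margin of 1.0 kcal/mol, that range's farthest reach from its median, which covers at least four in five of the counted steps; the two margins come from how far the corrections scatter; the error of the level itself is in neither. The rule by the count of molecules, worked on this step, gives -49.0 kcal/mol where the calculation has -48.3 kcal/mol: 0.7 kcal/mol apart, inside that rule's margin of 1.9 kcal/mol. By the class's median, -33.8 kcal/mol less 13.0 kcal/mol, the estimate for this step is -46.8 kcal/mol: a gap of 1.5 kcal/mol to the computed -48.3 kcal/mol, outside the class's margin of 1.0 kcal/mol; of the two the rule by the count of molecules lands nearer.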